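In the reaction `C[C:7](C)=[N+:5]=[N-:2].CS/[CH:9]=[CH:4]/C>>CS[C@@H:9]1[N:2]=[N:5][C:7](C)(C)[C@H:4]1C`, which bonds change between which atoms, and what does each reacting atom carry?

The ring of atoms in which the bonds change is a ring of five at the transition state: C7, N5, N2, C9 and C4. As drawn, from left to right, this step is a 1,3-dipolar cycloaddition of a diazo compound to an alkene.

The diazo compound is `C[C:7](C)=[N+:5]=[N-:2]`. Its carbon C7 carries two methyl groups and no hydrogen, and a double bond joins it to N5. N5 bears the formal positive charge, and a second double bond joins it to the end nitrogen N2, which bears the formal negative charge.

The alkene is `CS/[CH:9]=[CH:4]/C`. Its two carbons, C9 and C4, are joined by a double bond, and each carries one hydrogen. C9 also carries a methylthio group, attached through sulfur, and C4 carries a methyl group. These two groups stand trans across the double bond as drawn.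

Two bonds form. C7-C4 joins the carbon of the diazo compound to the methyl-bearing carbon of the alkene, and N2-C9 joins the end nitrogen to the sulfur-bearing carbon. C7-N5 drops to a single bond, and C4-C9 drops to a single bond. The hydrogens, the methyl groups and the methylthio group stay on the atoms that carry them in the reactants.

The product `CS[C@@H:9]1[N:2]=[N:5][C:7](C)(C)[C@H:4]1C` has a new ring in which N2 and N5 stand side by side, doubly bonded as drawn and free of formal charge. In it C7 bears its two methyl groups between C4 and N5, C9 bears sulfur and nitrogen on the same carbon, and C4 and C9 are drawn as stereocentres.

Both barriers count from the separated molecules, at B3LYP-D3(BJ)/def2-SVP, with geometries and harmonic frequencies of that level, as ideal gases at 298.15 K and 1 atm each; in this class two molecules meet at the saddle point. A Gibbs free energy of activation adds to the electronic barrier the changes in zero-point energy, thermal enthalpy and, times minus the temperature, entropy. 9.3 kcal/mol in electronic energy, 24.2 kcal/mol in free energy: a correction of +14.9 kcal/mol. The entropy term alone comes to +14.2 kcal/mol: at the saddle point two molecules move as one unit, and free motion has turned into vibration. Over 641 counted reactions of the class: a median of +14.4 kcal/mol, +13.4 kcal/mol to +15.5 kcal/mol for four in five; here it lies inside that range. A margin of 1.1 kcal/mol around the electronic barrier plus 14.4 kcal/mol took in at least four in five of these reactions: keep it for a further reaction. This reaction's own sum, 23.7 kcal/mol, misses the computed 24.2 kcal/mol by 0.5 kcal/mol: inside the margin.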